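Start at the reactant end of the path, with two separate molecules and every bond as drawn on the left. The step to examine is `COC(=O)[C:5]#[N+:8][N-:4]C.C[C:2]#[C:6]c1ccco1>>COC(=O)[c:5]1[n:8][n:4](C)[c:2](C)[c:6]1-c1ccco1`. As drawn, from left to right, this step is a 1,3-dipolar cycloaddition of a nitrile imine to an alkyne.

Take nothing on trust and read the atoms off one at a time. One molecule holds a chain of three atoms: C5, N8, N4. C5 carries the ester group and is joined to N8 by a triple bond. N8 carries the formal positive charge. N4 carries the formal negative charge and a methyl group, and N8-N4 is drawn single. In the other molecule C2 carries a methyl group, C6 carries the furan ring, and C6-C2 is drawn triple. C5 and N4 are the two ends of the chain; C2 and C6 are the two ends of the triple bond.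

Two bonds form: C5-C6 and N4-C2. Each joins an end of the chain to an end of the triple bond, so a ring closes. On the right C5, N8, N4, C2 and C6 make up a ring of five atoms, drawn with no formal charges, and each substituent stays on its own atom: the ester group on C5, the methyl groups on N4 and C2, the furan ring on C6. No atom is lost: everything on the left stands on the right.

Any number needs its terms stated. What follows is electronic energy at B3LYP-D3(BJ)/def2-SVP in the gas phase wherever nothing else is named, with each barrier counted from the complex of the two partners. Also, the bond orders are of Wiberg's kind, in the IAO basis. The path has a single stage.

Look at C5 and C6, and at N4 and C2. How far apart do these pairs stand at the opening of the stretch? At 1% of the stretch of the path in which the bonds change the electronic energy at B3LYP-D3(BJ)/def2-SVP in the gas phase is 12.1 kcal/mol above the complex of the two partners, with C5-C6 at 2.59 Å (bond order 0.07), N4-C2 at 2.63 Å (0.07).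

Where does the transition state lie? The transition state comes at 22% of the stretch of the path in which the bonds change.

How high does it stand, and what does a second level say? The calculation returns a barrier of 15.1 kcal/mol in electronic energy above the complex of the two partners at B3LYP-D3(BJ)/def2-SVP in the gas phase, with a barrier of 16.3 kcal/mol in electronic energy above the complex of the two partners at ωB97M-V/def2-TZVP//B3LYP-D3(BJ)/def2-SVP in the gas phase beside it.

How far have C5-C6 and N4-C2 come at that saddle point? The two forming bonds have made 16% of their change in bond order at the transition state, on average: by that measure (under 40% early, over 60% late) it is early; where it lies on the way, in per cent of the stretch, is another measure.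

One more look at C5-C6 and N4-C2: what lengths and bond orders stand beyond the transition state? At 26% of the stretch of the path in which the bonds change the electronic energy at B3LYP-D3(BJ)/def2-SVP in the gas phase is 15.0 kcal/mol above the complex of the two partners, with C5-C6 at 2.27 Å (bond order 0.26), N4-C2 at 2.39 Å (0.22).

The point at 26% of that stretch is not the path's end: its energy stands 113.4 kcal/mol above the minimum at the product end of the path. The step carries a reaction energy in electronic energy between the minima at the two ends of the path at B3LYP-D3(BJ)/def2-SVP in the gas phase that comes to -98.4 kcal/mol.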